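Seeing `Clc1cc[n:7]cc1.CC(C)[C:8](=[O:5])[O:2][OH:4]>>Clc1cc[n+:7]([O-:4])cc1.CC(C)[C:8]([OH:5])=[O:2]`, the mind goes straight to O4, the outer oxygen of the peroxide, and to N7, the ring nitrogen that must take it up. As drawn, from left to right, this step is an oxidation of a pyridine at nitrogen to its N-oxide by a peracid. Partner A is `Clc1cc[n:7]cc1`, which bears N7, and partner B is `CC(C)[C:8](=[O:5])[O:2][OH:4]`, which bears O2, O4, O5, C8 and H4.

The forecaster pictured the lone pair on N7 attacking O4 along the axis of the weak O4-O2 bond. It reasoned that H4 would swing from O4 onto O5 in the same motion, so that the acid would emerge neutral and O4 would stay on nitrogen. The forecaster reasoned that the cyclic proton relay would keep charge from accumulating, and that this would hold the barrier down. The forecaster thought the chlorine on the ring would make N7 a somewhat weaker nucleophile and the isopropyl group on C8 would make O4 slightly less electrophilic, and it expected both to push the barrier upward. The forecaster judged that both pushes would be weak. For the saddle point the forecaster reasoned that O4-O2 would be well stretched and that N7-O4 would be partly built. It expected the proton transfer to lag, with H4 still essentially bonded to O4. It concluded that such a picture would make the transition state central.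

The calculation takes up these questions one at a time. For what follows, the level is ωB97M-V/def2-TZVP//B3LYP-D3(BJ)/def2-SVP in the gas phase, the energies are given in electronic energy and a barrier is counted from the complex of the two partners, unless something else is named. The frontier orbitals come next. Partner A has the HOMO of partner A at -7.3 eV at B3LYP-D3(BJ)/def2-SVP, and partner B has the LUMO of partner B at -0.3 eV at B3LYP-D3(BJ)/def2-SVP. The gap from the HOMO of partner A to the LUMO of partner B at B3LYP-D3(BJ)/def2-SVP, 6.9 eV, is larger than the gap from the HOMO of partner B to the LUMO of partner A at B3LYP-D3(BJ)/def2-SVP, 6.6 eV.

Now the energy of the step. The calculation gives a barrier that comes to 32.6 kcal/mol above the complex of the two partners, in electronic energy at ωB97M-V/def2-TZVP//B3LYP-D3(BJ)/def2-SVP in the gas phase. The blind forecast of 17.0 kcal/mol for the barrier in electronic energy above the complex of the two partners at ωB97M-V/def2-TZVP//B3LYP-D3(BJ)/def2-SVP in the gas phase proved 15.6 kcal/mol too low. The path has a single stage, and the saddle point on it has a single imaginary frequency of 414i cm-1. Past that saddle point comes a reaction energy of -24.8 kcal/mol between the minima at the two ends of the path, in electronic energy at ωB97M-V/def2-TZVP//B3LYP-D3(BJ)/def2-SVP in the gas phase.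

The geometry can then be read bond by bond. The optimised structures give N7-O4 measuring 1.29 Å at the product end of the path and N7-O4 measuring 1.79 Å at the transition state. The forecast of 1.95 Å for N7-O4 proved 0.16 Å too long. For the bond that the proton must leave, the path starts from O4-H4 measuring 1.01 Å at the reactant end of the path and the saddle point has O4-H4 measuring 1.02 Å at the transition state. The forecast of 1.02 Å for O4-H4 proved exactly right, which counts as a hit. O4-H4 at the transition state, 1.02 Å, is shorter than H4-O5, 1.57 Å. The peroxide link starts at O4-O2 measuring 1.43 Å at the reactant end of the path and stands at O4-O2 measuring 1.91 Å at the transition state.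

Turning to the motion across the saddle point, O4-O2 makes up 47% of the stretching of the four forming and breaking bonds in the imaginary mode, and N7-O4 makes up 45% of the stretching of the four forming and breaking bonds in the imaginary mode.

There remains the question of how far each bond has come. By bond order is meant the Wiberg bond order in the IAO basis, by charge the IAO charge, at B3LYP-D3(BJ)/def2-SVP. The computed saddle point shows N7-O4 with a bond order of 0.50 at the transition state and O4-O2 with a bond order of 0.43. Around C8, the calculation has O2-C8 with a bond order of 1.39 and C8-O5 with a bond order of 1.52. O4-O2 has made 55% of its change in bond order, and N7-O4 has made 39% of its change in bond order. H4-O5 has made 26% of its change in bond order, and O4-H4 has made 4% of its change in bond order. The four forming and breaking bonds have made 31% of their change in bond order on average. The blind forecast that the transition state would be central does not hold: the transition state is early.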